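`C[C-:9](O)/[NH+:1]=[CH:8]\N.[CH4:5]`

Which bonds have to be made and broken among C9, H5, C8, C5 and N1 in `C[C-:9](O)/[NH+:1]=[CH:8]\N.[CH4:5]>>C[CH:9](O)[NH:1][CH:8](N)[CH3:5]`? The steps classed with this one are steps that start from two molecules, taken from a public data set and computed anew; they share one pattern of bonds with it: a carbon-carbon bond forms, a carbon-hydrogen bond forms, a carbon-hydrogen bond breaks and a carbon-nitrogen double bond becomes a single bond. In the steps of one class the same bonds change and the same ones share an atom; the members have at most 9 non-hydrogen atoms.

Now take the two molecules one at a time, and read the charges with care. The first, `C[C-:9](O)/[NH+:1]=[CH:8]\N`, is an open chain. C9 carries a methyl group, a hydroxyl group and a formal negative charge. Bonded to C9 stands N1, with one hydrogen and a formal positive charge, and N1 is double-bonded to C8. C8 holds one hydrogen and an amino group. What is the second molecule? It is methane, `[CH4:5]`, and you need just one of its four carbon-hydrogen bonds, C5-H5. What happens to that bond? C5-H5 breaks, and its two atoms end up on two different carbons of the chain: C9-H5 forms at one end, and C8-C5 forms at the other. And the double bond of the chain? C8-N1 drops to a single bond. In the product, `[CH3:5][CH:8](N)[NH:1][CH:9](C)O`, the formal charges are gone: C9 now bears the former H5, N1 is a neutral nitrogen joined by single bonds to C9 and C8, and C8 now bears C5 as a methyl group.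

Barriers from the separated molecules, in electronic energy, in the gas phase, on geometries optimised at B3LYP-D3(BJ)/def2-SVP. This step's barrier reads 23.3 kcal/mol at B3LYP-D3(BJ)/def2-SVP and 24.4 kcal/mol at ωB97M-V/def2-TZVP, a move by +1.1 kcal/mol. Among the 54 steps of its class computed alike the median move is +3.3 kcal/mol; between +0.2 kcal/mol and +5.4 kcal/mol lie eight of ten: this step lies inside that span. Add the class's median to a barrier at B3LYP-D3(BJ)/def2-SVP: in eight of ten or more of these steps the sum lay within 3.1 kcal/mol of the barrier at ωB97M-V/def2-TZVP; on a next step of the class allow for as much. Taken as it is, this step's barrier at B3LYP-D3(BJ)/def2-SVP misses the one at ωB97M-V/def2-TZVP by 1.1 kcal/mol; with the median added it reads 26.6 kcal/mol and misses by 2.2 kcal/mol: within the allowance; for this one step adding the median widens the miss. This step is one of the 54 steps counted.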